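Study notes, starting from the drawing: `[C@@H]12C(CCC[C@]3(COC(C)=O)[C@H]2CC([C:3]([C@@H]31)=[CH2:4])=O)(C)C.[C:8](C)(C)C>>C1CC[C@]2(COC(C)=O)[C@H]3CC(=O)[C:3]([C@@H]2[C@H]3C1(C)C)[CH2:4][C:8](C)(C)C`. C4 is a bare methylene carbon, doubly bonded to C3. C3 bears the ketone carbonyl carbon on one side and a ring carbon with one hydrogen on the other. C8 is the radical centre of the tert-butyl radical and carries three methyl groups. One new bond, C4-C8, forms. C4-C3 becomes single, and in the product the radical centre sits on C3.

The step is an addition of a carbon radical to the methylene carbon of an alkene that bears a carbonyl group.

The forecaster reasoned that a new carbon-carbon single bond in place of a pi bond should make the step clearly exothermic, and that the transition state should come early. The forecaster reasoned that the tert-butyl radical should be strongly nucleophilic, and that charge flowing from C8 towards the carbonyl group should lower the barrier. It judged that the main cost should come from the three methyl groups on C8 as that carbon pyramidalises. The forecaster argued that the partners would lose some of their mutual attraction in the approach geometry, and that this should add to the barrier. The forecaster concluded that an early transition state should leave C4-C8 long, beyond a normal single bond.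

The transition state next. The optimised structure there has C4-C8 of length 2.36 Å in the transition state, and the same bond appears with C4-C8 measuring 1.55 Å in the path's last minimum. For the alkene bond, the computed geometries give C4-C3 of length 1.33 Å at the reactant end, then C4-C3 at 1.35 Å at the transition state and C4-C3 at 1.49 Å at the path's end. The blind guess of 2.32 Å for C4-C8 at the saddle is 0.04 Å shorter than the calculated value.

Now the energies. Numbers mean gas-phase electronic energy, counted from the complex of both partners. Behind geometries and energies stands OrbMol v2, which is a neural network potential.

The addition has a barrier of 4.2 kcal/mol. The blind forecast of 6.0 kcal/mol for the barrier lies 1.8 kcal/mol over the calculated value. The step as a whole comes with a reaction energy that comes to -28.6 kcal/mol between the path's two minima. The start is one located arrangement of the partners, in one conformer, which need not be the lowest. The potential aims to copy ωB97M-V in def2-TZVPD.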